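`Fc1ccccc1[C@:5]12O[C@H:2]([CH:8]=[CH:4]1)[C:3](C(F)(F)F)=[C:7]2C(F)(F)F`

C5-C4 and C2-C8 have to break in `Fc1ccccc1[C@:5]12O[C@H:2]([CH:8]=[CH:4]1)[C:3](C(F)(F)F)=[C:7]2C(F)(F)F>>Fc1ccccc1-[c:5]1o[cH:2][c:3](C(F)(F)F)[c:7]1C(F)(F)F.[CH:4]#[CH:8]`. Between atoms that stand apart on the left, nothing new has to be made.

What becomes of the remaining ring bonds? Written with alternating bonds, the furan ring `Fc1ccccc1-[c:5]1o[cH:2][c:3](C(F)(F)F)[c:7]1C(F)(F)F` has C5-C7 rising to a double bond and C3-C2 rising to a double bond, while C7-C3 drops to a single bond. C8-C4, a double bond on the left, stands as a triple bond in `C#C` on the right.

As drawn, from left to right, this step is a retro-Diels-Alder loss of an alkyne from a 7-oxanorbornadiene to a furan.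

Which atoms carry what? C5 holds the fluorophenyl group, and C3 and C7 each hold a trifluoromethyl group. The ring oxygen bridges C5 and C2. The five-membered ring of that oxygen, C5, C7, C3 and C2 stays in the molecule from left to right.

Where do the structures come from? The saddle point and the minima on both sides were optimised at B3LYP-D3(BJ)/def2-SVP in the gas phase. Every other level here is a single point on those structures. Two things are open: how high is the barrier at each level, and how far does each number lie from that of the level used for the optimisation?

Start with the barrier at the optimisation level. Energies are given in electronic energy at B3LYP-D3(BJ)/def2-SVP in the gas phase, unless something else is named, and a barrier is counted from the reactant at its lowest located minimum. The reactant faces a barrier of 36.7 kcal/mol in electronic energy above the reactant at its lowest located minimum at B3LYP-D3(BJ)/def2-SVP in the gas phase.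

What does the same functional give with another basis set? That single point carries a barrier of 34.9 kcal/mol in electronic energy above the reactant at its lowest located minimum at B3LYP-D3(BJ)/def2-TZVP//B3LYP-D3(BJ)/def2-SVP in the gas phase.

What of the other functionals, each with its own basis set as named? The next single point yields a barrier of 40.0 kcal/mol in electronic energy above the reactant at its lowest located minimum at M06-2X/6-31G(d)//B3LYP-D3(BJ)/def2-SVP in the gas phase. Two further functionals remain. One of them brings a barrier of 41.8 kcal/mol in electronic energy above the reactant at its lowest located minimum at ωB97M-V/def2-TZVP//B3LYP-D3(BJ)/def2-SVP in the gas phase. The other brings a barrier of 41.8 kcal/mol in electronic energy above the reactant at its lowest located minimum at ωB97X-D/def2-TZVP//B3LYP-D3(BJ)/def2-SVP in the gas phase.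

How do the two sides of the reaction stand against each other, level by level? The step has a reaction energy in electronic energy between the separate, relaxed molecules of the two sides at B3LYP-D3(BJ)/def2-SVP in the gas phase that comes to 13.4 kcal/mol. Changing the basis set gives a reaction energy in electronic energy between the separate, relaxed molecules of the two sides at B3LYP-D3(BJ)/def2-TZVP//B3LYP-D3(BJ)/def2-SVP in the gas phase that comes to 7.9 kcal/mol. The next entry is a reaction energy in electronic energy between the separate, relaxed molecules of the two sides at M06-2X/6-31G(d)//B3LYP-D3(BJ)/def2-SVP in the gas phase that comes to 15.3 kcal/mol. Then comes a reaction energy in electronic energy between the separate, relaxed molecules of the two sides at ωB97M-V/def2-TZVP//B3LYP-D3(BJ)/def2-SVP in the gas phase that comes to 14.7 kcal/mol. The series closes with a reaction energy in electronic energy between the separate, relaxed molecules of the two sides at ωB97X-D/def2-TZVP//B3LYP-D3(BJ)/def2-SVP in the gas phase that comes to 13.0 kcal/mol.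

That leaves the second question, the shift of each barrier against the optimisation level, taken in the same order. Going from B3LYP-D3(BJ)/def2-SVP to B3LYP-D3(BJ)/def2-TZVP//B3LYP-D3(BJ)/def2-SVP, in electronic energy in the gas phase, lowers the barrier, counted from the reactant at its lowest located minimum, by 1.8 kcal/mol. Turning to the next single point, going from B3LYP-D3(BJ)/def2-SVP to M06-2X/6-31G(d)//B3LYP-D3(BJ)/def2-SVP, in electronic energy in the gas phase, raises the barrier, counted from the reactant at its lowest located minimum, by 3.3 kcal/mol. For the third, going from B3LYP-D3(BJ)/def2-SVP to ωB97M-V/def2-TZVP//B3LYP-D3(BJ)/def2-SVP, in electronic energy in the gas phase, raises the barrier, counted from the reactant at its lowest located minimum, by 5.0 kcal/mol. For the fourth, going from B3LYP-D3(BJ)/def2-SVP to ωB97X-D/def2-TZVP//B3LYP-D3(BJ)/def2-SVP, in electronic energy in the gas phase, raises the barrier, counted from the reactant at its lowest located minimum, by 5.1 kcal/mol.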